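`Fc1cc(F)cc([C:9]#[N+:1][CH2-:8])c1.Fc1cc(F)cc([C:5]#[N:4])c1`

C9-C5 and C8-N4 are the bonds to be made, and none is to be broken outright, in the step as drawn: `Fc1cc(F)cc([C:9]#[N+:1][CH2-:8])c1.Fc1cc(F)cc([C:5]#[N:4])c1>>Fc1cc(F)cc([C:9]2=[N:1][CH2:8][N:4]=[C:5]2c2cc(F)cc(F)c2)c1`. As drawn, from left to right, this step is a 1,3-dipolar cycloaddition of a nitrile ylide to a cyano group.

The left side holds two separate molecules. The first, `[CH2-:8][N+:1]#[C:9]c1cc(F)cc(F)c1`, is the nitrile ylide; its reacting chain runs from C9 through N1 to C8, with the formal positive charge on N1 and the formal negative charge on C8, a methylene end. C9 carries a phenyl ring with fluorine at both meta positions. The second molecule, `[N:4]#[C:5]c1cc(F)cc(F)c1`, is the partner that brings the cyano group, with C5 triple-bonded to N4. C5 carries a phenyl ring of the same pattern, and N4 is the open end of the group. The right side holds one molecule, `Fc1cc(F)cc([C:9]2=[N:1][CH2:8][N:4]=[C:5]2c2cc(F)cc(F)c2)c1`, which has no formal charge on any atom. The new bond C9-C5 joins the two carbons that bear the aryl rings, so these rings end up on adjacent carbons. The new bond C8-N4 joins the methylene end of the ylide to the nitrogen of the cyano group. C5-N4 drops to a double bond, and the carbon-nitrogen triple bond of the ylide is likewise drawn double on the right. The product contains a five-membered ring with two nitrogen atoms and one methylene carbon between them.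

Throughout this class two molecules become one; the geometries, the harmonic frequencies and the energies all come from one level, B3LYP-D3(BJ)/def2-SVP in the gas phase; the two reaction energies told here are taken between the separate, relaxed molecules of the two sides, as the product side's energy less the reactant side's; each species counts as an ideal gas at 1 atm, 298.15 K; what is called the entropy term is minus the temperature times the change of entropy: plus where entropy is lost, minus where it is gained. In electronic energy the reaction energy is -62.1 kcal/mol, in free energy -42.8 kcal/mol: this step's correction comes to +19.3 kcal/mol. +15.6 kcal/mol is the entropy term by itself: two freely moving molecules have become one, which trades translation and rotation for vibration; beside the entropy term stands +3.7 kcal/mol of zero-point energy and thermal enthalpy. Over 30,148 computed steps of every class in which two molecules become one (up to 28 non-hydrogen atoms), the corrections have +18.1 kcal/mol as their median, and four in five of them lie from +16.0 kcal/mol to +19.8 kcal/mol; a step of an unknown class can go by the rule by the count of molecules: add 18.1 kcal/mol to its electronic reaction energy, with a margin of 2.1 kcal/mol. The margin is too narrow for some kinds of joining, though, whose correction is only about 15 kcal/mol. Taken by itself, this class has 54 counted steps with a median correction of +18.9 kcal/mol, and +18.4 kcal/mol to +19.9 kcal/mol holds four in five; this step's own correction lies inside that range. The class's own rule puts the reaction energy in free energy of a further step of the class at its electronic reaction energy plus 18.9 kcal/mol, margin 1.0 kcal/mol (how far that range reaches from its median: at least four in five of the counted steps stay within that margin); both margins are on the correction between the two kinds of energy, neither on the level's own error. For this step the estimate by the count of molecules is -44.0 kcal/mol, the computed value -42.8 kcal/mol: 1.2 kcal/mol away, inside the count's margin of 2.1 kcal/mol. With the class known, -62.1 kcal/mol plus 18.9 kcal/mol comes to -43.2 kcal/mol, which leaves 0.4 kcal/mol to the computed -42.8 kcal/mol, inside the class's margin of 1.0 kcal/mol; the nearer estimate is the class's.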